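`C[c:5]1[n:2][n:8][n:4](-c2ccc(C(F)F)cc2)[n:6]1`

A methyl group is attached to C5, and a substituted phenyl ring is attached through one of its carbons to N4. These are the two groups on the reacting atoms of this molecule. The phenyl ring also carries a difluoromethyl group, a carbon with two fluorines and one hydrogen, para to the carbon that is attached to N4. The starting material, `C[c:5]1[n:2][n:8][n:4](-c2ccc(C(F)F)cc2)[n:6]1`, has a five-membered ring of one carbon and four nitrogens at its centre. Going round that ring from the carbon, the atoms run C5, N2, N8, N4, N6 and back to C5. C5 therefore has N2 and N6 as its ring neighbours, while N4 has N8 and N6. N2, N8 and N6 carry no substituent.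

In the reaction, C5-N2 breaks and N4-N8 breaks, and the ring opens at these two places. No bond forms between atoms that were not already bonded. N2 and N8, joined to each other in the ring, leave as a separate molecule, `N#N`, drawn with a triple bond between them. The other product is the open chain `C[C:5]#[N+:6][N-:4]c1ccc(C(F)F)cc1`. In this chain, C5 and N6 are drawn with a triple bond between them, and N6 remains bonded to N4. N6 carries a formal positive charge and N4 a formal negative charge. The methyl group stays on C5 at one end of the chain, and the phenyl ring stays on N4 at the other. The difluoromethyl group keeps its para place on that phenyl ring. The whole change, with its labels, is `C[c:5]1[n:2][n:8][n:4](-c2ccc(C(F)F)cc2)[n:6]1>>C[C:5]#[N+:6][N-:4]c1ccc(C(F)F)cc1.[N:2]#[N:8]`.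

39 reactions that we have computed ourselves make up a card of this reaction's class: each, as drawn, a loss of dinitrogen from a 2,5-disubstituted tetrazole to a nitrile imine, each with a path that joins its two ends; all of them have an acceptor group, an alkyl group or a substituted alkyl group as their varied group. A barrier counts from the minimum at the reactant end of the path; all energies are electronic, at ωB97M-V/def2-TZVP//B3LYP-D3(BJ)/def2-SVP in the gas phase. On the card the middle eight tenths of the barriers run from 45.7 kcal/mol to 52.9 kcal/mol, around a median of 51.5 kcal/mol. Tried on its own members, each left out in turn, the median of the others misses the calculated barrier by 2.3 kcal/mol on the mean; 79% of these estimates lie within two kcal/mol. The card's estimate for this reaction, made without it, comes to 51.5 kcal/mol. Calculated, the barrier is 45.8 kcal/mol. This barrier lies at the lower edge of the span in which eight of ten of the card's barriers lie. At 5.7 kcal/mol too high, the estimate's miss is larger than the card's mean error of 2.3 kcal/mol. At the saddle point, for C5-N2 eight of ten of the card's reactions have 1.78 Å to 1.83 Å, the card estimates 1.81 Å, and the calculation gives 1.78 Å; for N4-N8 eight of ten of the card's reactions have 2.13 Å to 2.26 Å, the card estimates 2.16 Å, and the calculation gives 2.19 Å. As judged by how far its bonds have changed, the saddle point is late.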